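`[BH3-:8][NH3+:4].CCOC(=O)C(C)(C)[CH:3]=[O:7]`

Start with what sits on the reacting atoms. B8 carries three hydrogens, among them H8, and is bonded to N4, which also carries three hydrogens, among them H4. Boron bears the formal minus charge and nitrogen the formal plus. C3 is the aldehyde carbon: it carries one hydrogen, is double-bonded to O7, and is joined to a carbon with two methyl groups and an ester group. Here is the reaction as drawn: `[BH3-:8][NH3+:4].CCOC(=O)C(C)(C)[CH:3]=[O:7]>>[BH2:8][NH2:4].CCOC(=O)C(C)(C)[CH2:3][OH:7]`.

As drawn, from left to right, this step is a transfer of two hydrogens from an amine borane to a carbonyl group.

Which bonds change? H4-O7 and H8-C3 form, H4-N4 and B8-H8 break, and C3-O7 drops to a single bond.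

From the structures one would expect H8 to move to C3 as a hydride and H4 to move to O7 as a proton in one concerted cyclic event. The forecaster reasoned that the polarity was well matched. It reasoned that a cyclic transfer of this kind would avoid charged intermediates. It expected a cost all the same from moving both hydrogens at once and from contracting the boron-nitrogen bond. The forecaster thought the ester group would make the carbonyl a slightly better hydride acceptor. The forecaster judged that the quaternary centre would hinder the approaching borane. The forecaster concluded that these two effects would roughly cancel. For the whole step, the forecaster reasoned that reducing the aldehyde would release energy because a carbon-oxygen pi bond would be exchanged for a carbon-hydrogen and oxygen-hydrogen pair. It reasoned that a new boron-nitrogen pi interaction would largely pay for the hydrogens lost on the boron side.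

So how high is the barrier? The level is ωB97M-V/def2-TZVP//B3LYP-D3(BJ)/def2-SVP in the gas phase and the energies are given in electronic energy, unless something else is named; a barrier is counted from the separated molecules. The calculation arrives at a barrier in electronic energy above the separated molecules at ωB97M-V/def2-TZVP//B3LYP-D3(BJ)/def2-SVP in the gas phase that comes to 3.4 kcal/mol. The blind forecast of 25.0 kcal/mol for the barrier in electronic energy above the separated molecules at ωB97M-V/def2-TZVP//B3LYP-D3(BJ)/def2-SVP in the gas phase was 21.6 kcal/mol too high.

What do you get with zero-point energy? You get a barrier in electronic energy with zero-point energy above the separated molecules at ωB97M-V/def2-TZVP//B3LYP-D3(BJ)/def2-SVP in the gas phase that comes to 3.2 kcal/mol. Next in line stands a barrier in enthalpy above the separated molecules at ωB97M-V/def2-TZVP//B3LYP-D3(BJ)/def2-SVP in the gas phase that comes to 2.1 kcal/mol.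

The free energy of activation is the difference in Gibbs free energy between the saddle point and its starting point, the quantity a rate constant depends on. Here you meet a barrier in free energy (harmonic, 1 atm) above the separated molecules at ωB97M-V/def2-TZVP//B3LYP-D3(BJ)/def2-SVP in the gas phase that comes to 14.6 kcal/mol. Change the treatment of the low modes and you have a barrier in free energy (low modes after Grimme, 1 atm) above the separated molecules at ωB97M-V/def2-TZVP//B3LYP-D3(BJ)/def2-SVP in the gas phase that comes to 15.2 kcal/mol. Change the standard state and you read a barrier in free energy (harmonic, 1 M) above the separated molecules at ωB97M-V/def2-TZVP//B3LYP-D3(BJ)/def2-SVP in the gas phase that comes to 12.7 kcal/mol. Change both and you reach a barrier in free energy (low modes after Grimme, 1 M) above the separated molecules at ωB97M-V/def2-TZVP//B3LYP-D3(BJ)/def2-SVP in the gas phase that comes to 13.3 kcal/mol.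

Where does the count begin? The other zero is the complex that the partners form. From there the calculation has a barrier in electronic energy above the complex of the two partners at ωB97M-V/def2-TZVP//B3LYP-D3(BJ)/def2-SVP in the gas phase that comes to 13.7 kcal/mol. The same zero carries a barrier in free energy (harmonic, 1 atm) above the complex of the two partners at ωB97M-V/def2-TZVP//B3LYP-D3(BJ)/def2-SVP in the gas phase that comes to 14.2 kcal/mol. Counted from the complex of the two partners the barrier in electronic energy at B3LYP-D3(BJ)/def2-SVP in the gas phase is 13.0 kcal/mol higher than counted from the separated molecules. The depth of the complex is no sharp number here: in a double-zeta basis close partners borrow each other's basis functions, and that lowers both the complex and the transition state by a few kcal/mol against the separated molecules.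

Where does the step lead? The two sides show a reaction energy of -27.4 kcal/mol in electronic energy between the separate, relaxed molecules of the two sides at ωB97M-V/def2-TZVP//B3LYP-D3(BJ)/def2-SVP in the gas phase. The blind forecast of -22.0 kcal/mol for the reaction energy in electronic energy between the separate, relaxed molecules of the two sides at ωB97M-V/def2-TZVP//B3LYP-D3(BJ)/def2-SVP in the gas phase was 5.4 kcal/mol too high. The path spans a reaction energy of -17.5 kcal/mol in electronic energy between the minima at the two ends of the path at ωB97M-V/def2-TZVP//B3LYP-D3(BJ)/def2-SVP in the gas phase. The geometry method has a reaction energy of -15.7 kcal/mol in electronic energy between the minima at the two ends of the path at B3LYP-D3(BJ)/def2-SVP in the gas phase.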